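Given `C[CH2:3][C:8](=O)[OH:6]>>C[CH3:3].O=[C:8]=[O:6]`, which bonds have to be made and broken, what sits at the atoms that carry them, and what barrier does this step have?

C3-H6 has to be made, and O6-H6 and C3-C8 have to be broken. Its class: steps of two public data sets, computed anew, in which bonds between the same elements form, break and change their order in the same pattern.

The reactant `C[CH2:3][C:8](=O)[OH:6]` is propanoic acid, a single molecule with a carboxylic acid group at the end of a chain of three carbons, and it is the only species on the left of the step. Every species as drawn is neutral, with no formal charge on any atom. Of the four reacting atoms, the labels mark all but the hydrogen H6. C3 is the methylene carbon of the chain: it bears a methyl group, two hydrogens and C8. C8 is the carboxyl carbon: it bears C3, an unlabelled oxygen joined by a double bond, and O6 joined by a single bond. O6 is the hydroxyl oxygen, and it bears H6, the hydrogen of the acid group. The methyl group, the two hydrogens on C3 and the unlabelled oxygen keep their bonds as drawn.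

One bond forms and two break, and C8-O6 rises to a double bond. H6 moves from O6 to C3 within the one molecule, and the loss of C3-C8 divides that molecule into two. At the saddle point the reacting atoms C3, C8, O6 and H6 form a ring of four atoms. The products are ethane `C[CH3:3]`, in which C3 now bears the former H6, and carbon dioxide `O=[C:8]=[O:6]`, in which C8 bears two double bonds to oxygen, the new one to O6.

Counted from the minimum at the reactant end of the path: electronic energies, gas phase, geometries from B3LYP-D3(BJ)/def2-SVP throughout. This step's barrier reads 70.7 kcal/mol at M06-2X/def2-TZVP and 70.2 kcal/mol at ωB97M-V/def2-TZVP, a move by -0.5 kcal/mol. Eight of ten of the 194 steps of its class computed alike show a move between -1.2 kcal/mol and 0.0 kcal/mol, with a median of -0.3 kcal/mol: this step lies inside that span. Between M06-2X/def2-TZVP and ωB97M-V/def2-TZVP the class's median move is small, -0.3 kcal/mol: on a next step of this class computed alike it is the allowance that counts: 0.9 kcal/mol around the barrier at M06-2X/def2-TZVP with the median added, as in eight of ten or more of these steps. For this step too the sum came within the allowance: 70.4 kcal/mol, 0.2 kcal/mol from its barrier at ωB97M-V/def2-TZVP; without the median added the miss is 0.5 kcal/mol; this step is itself among the 194 steps counted.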